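`[CH:5]#[N+:7][O-:6].C=CC(=O)OC[CH:3]=[CH2:9]`

Five atoms make up the ring in which everything happens: C5, N7 and O6 of `[CH:5]#[N+:7][O-:6]`, and C3 and C9, the allyl double bond of `[CH2:9]=[CH:3]COC(=O)C=C`. C5-C9 forms and O6-C3 forms in the same step. C9-C3 drops to a single bond, C5-N7 drops to a double bond, and the product `C=CC(=O)OC[C@@H]1CC=NO1` carries the new ring of five atoms next to the untouched acrylate ester.

How high is the barrier of this step? And what does that phrase mean, when one saddle point can be quoted in several kinds of energy and from two starting points?

A convention comes before any number: what follows is electronic energy at ωB97M-V/def2-TZVP on geometries from B3LYP-D3(BJ)/def2-SVP in the gas phase wherever nothing else is named, with each barrier counted from the separated molecules. On those terms the calculation finds a barrier in electronic energy above the separated molecules at ωB97M-V/def2-TZVP//B3LYP-D3(BJ)/def2-SVP in the gas phase that comes to 12.6 kcal/mol.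

What does each change in the kind of energy do to this number? With the vibrations of the molecules counted in at rest, going from electronic energy to electronic energy with zero-point energy at B3LYP-D3(BJ)/def2-SVP in the gas phase raises the barrier, counted from the separated molecules, by 1.8 kcal/mol. For the heat content, going from electronic energy to enthalpy at B3LYP-D3(BJ)/def2-SVP in the gas phase moves the barrier, counted from the separated molecules, by 0.7 kcal/mol, which counts as about the same. Next comes the quantity a chemist thinks in when asking about rates, and here going from electronic energy to free energy (harmonic, 1 atm) at B3LYP-D3(BJ)/def2-SVP in the gas phase raises the barrier, counted from the separated molecules, by 13.0 kcal/mol.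

How are the softest vibrations handled? In the treatment after Grimme, the entropy of each vibration is placed between that of a harmonic oscillator and that of a free rotor, closer to the rotor the softer the vibration is, while zero-point energy and enthalpy stay harmonic. With this treatment, going from electronic energy to free energy (low modes after Grimme, 1 atm) at B3LYP-D3(BJ)/def2-SVP in the gas phase raises the barrier, counted from the separated molecules, by 13.4 kcal/mol. Changing the standard state as well leads to a barrier in free energy (low modes after Grimme, 1 M) above the separated molecules at ωB97M-V/def2-TZVP//B3LYP-D3(BJ)/def2-SVP in the gas phase that comes to 24.1 kcal/mol.

Which starting point is meant, and what does the other one give? For the same saddle point the calculation also has a barrier in electronic energy above the complex of the two partners at ωB97M-V/def2-TZVP//B3LYP-D3(BJ)/def2-SVP in the gas phase that comes to 15.1 kcal/mol. In free energy that zero gives a barrier in free energy (low modes after Grimme, 1 M) above the complex of the two partners at ωB97M-V/def2-TZVP//B3LYP-D3(BJ)/def2-SVP in the gas phase that comes to 18.6 kcal/mol. On the geometry method itself, counted from the complex of the two partners the barrier in electronic energy at B3LYP-D3(BJ)/def2-SVP in the gas phase is 3.8 kcal/mol higher than counted from the separated molecules. One caution: in a basis of this size each partner borrows the other's basis functions once the two are close, which lowers the complex and the transition state by a few kcal/mol against the separated molecules (basis-set superposition).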